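All four paths begin from the same two molecules, the ring diene `CC[C:6]1=[CH:5][CH:9]=[CH:4]C1` and the aldehyde `FC(F)[CH:7]=[O:3]`, and all four are cycloadditions across the same set of atoms. In the five-membered ring of the diene, C6 carries the ethyl group and is double-bonded to C5, C4 is double-bonded to C9, and a methylene group links C4 to C6. The aldehyde has its double bond between C7 and O3, and C7 carries the difluoromethyl group. On each path, C4 and C6 each take up one end of the aldehyde's double bond, and at the transition state the reacting atoms form a ring of six atoms. The drawn changes in the old bonds are common to all four: C7-O3 drops to a single bond, C5-C6 and C4-C9 each drop to a single bond, and C9-C5 rises to a double bond.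

The paths part over which end of the aldehyde meets which end of the diene. On the two meta paths, C4-C7 and C6-O3 form, so the oxygen ends up on the carbon that bears the ethyl group. The exo meta path leads to `CC[C@:6]12[CH:5]=[CH:9][C@H:4](C1)[C@H:7](C(F)F)[O:3]2`, the endo meta path to `CC[C@:6]12[CH:5]=[CH:9][C@H:4](C1)[C@@H:7](C(F)F)[O:3]2`. On the two ortho paths, C6-C7 and C4-O3 form, so the carbon of the aldehyde ends up on the ethyl-bearing atom. The endo ortho path leads to `CC[C@@]12C=C[C@@H](C1)O[C@@H]2C(F)F`, the exo ortho path to `CC[C@]12C=C[C@H](C1)O[C@@H]2C(F)F`. Within each pair the bonds are the same, and the two paths go by the names endo and exo. Two questions are open. Which pair of new bonds carries the lower barrier? And how do the endo and exo paths stand to each other within each pair?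

The charges are IAO charges and the bond orders are of Wiberg's kind, in the IAO basis, at B3LYP-D3(BJ)/def2-SVP. How far has each new bond come at the saddle point? Take the meta bonds on the exo path. C4-C7 has made 52% of its change in bond order at the transition state of the exo meta path, and C6-O3 has made 29% of its change in bond order. The endo partner has the same two bonds to report. C4-C7 has made 52% of its change in bond order at the transition state of the endo meta path, and C6-O3 has made 29% of its change in bond order. Now the ortho bonds, again one path at a time. C6-C7 has made 51% of its change in bond order at the transition state of the endo ortho path, and C4-O3 has made 36% of its change in bond order. C6-C7 has made 51% of its change in bond order at the transition state of the exo ortho path, and C4-O3 has made 36% of its change in bond order.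

Next comes the height of these four saddle points. The setting, unless another is named: electronic energy, ωB97M-V/def2-TZVP//B3LYP-D3(BJ)/def2-SVP, the gas phase, with a barrier measured from the separated molecules. In rising order of the barrier in electronic energy above the separated molecules at ωB97M-V/def2-TZVP//B3LYP-D3(BJ)/def2-SVP in the gas phase: the endo meta path, 9.6 kcal/mol; the exo meta path, 11.6 kcal/mol; the endo ortho path, 12.9 kcal/mol; the exo ortho path, 16.1 kcal/mol. Within the meta pair, the endo meta path is favoured over the exo meta path, of the paths computed, and the gap is plain: the barrier in electronic energy above the separated molecules at ωB97M-V/def2-TZVP//B3LYP-D3(BJ)/def2-SVP in the gas phase of the endo meta path lies 2.0 kcal/mol below that of the exo meta path. Across the two pairs, the barrier in electronic energy above the separated molecules at ωB97M-V/def2-TZVP//B3LYP-D3(BJ)/def2-SVP in the gas phase of the endo meta path lies 3.3 kcal/mol below that of the endo ortho path. Beside the remaining path, the barrier in electronic energy above the separated molecules at ωB97M-V/def2-TZVP//B3LYP-D3(BJ)/def2-SVP in the gas phase of the endo meta path lies 6.5 kcal/mol below that of the exo ortho path.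

What sets these transition states apart? Their place along the path is one thing to ask about, and here the transition state is central in all four paths. The balance between the two new bonds is another, and for the meta pair the calculation settles it: at the transition state of the exo meta path, C4-C7 is further along than C6-O3. The same question on the endo partner has this answer: C4-C7 is further along than C6-O3 at the transition state of the endo meta path.

The atoms of the diene that take up the new bonds offer a third contrast. The calculation places C4 with a charge of -0.15 e at the transition state of the exo meta path and C6 with a charge of 0.16 e. The endo meta path has C4 with a charge of -0.13 e at the transition state of the endo meta path and C6 with a charge of 0.16 e. The endo ortho path has C6 with a charge of 0.02 e at the transition state of the endo ortho path and C4 with a charge of 0.01 e. The exo ortho path has C6 with a charge of 0.02 e at the transition state of the exo ortho path and C4 with a charge of 0.01 e.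

There remain the products of the four paths, each with its pair of new bonds in place. For these, in rising order of the reaction energy in electronic energy between the separate, relaxed molecules of the two sides at ωB97M-V/def2-TZVP//B3LYP-D3(BJ)/def2-SVP in the gas phase: the endo meta path, -21.3 kcal/mol, and the exo meta path, -21.0 kcal/mol, about the same; the endo ortho path, -18.6 kcal/mol, and the exo ortho path, -18.1 kcal/mol, about the same. Does the reaction energy go along with the barrier here?

Among the four paths, in every pair that differs in both, the lower barrier in electronic energy above the separated molecules at ωB97M-V/def2-TZVP//B3LYP-D3(BJ)/def2-SVP in the gas phase goes with the lower reaction energy between the separate, relaxed molecules of the two sides; in two further pairs the barrier differs though the reaction energy does not.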